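`C1N(C(=O)c2ccc(cc2)CNCCO)c2[c:9]([c:5]([cH:2]cc2)-[c:4]2[c:6]3c([nH]c[cH:10]3)cc[cH:8]2)[CH2:3]1`

A: Which groups sit next to C5-C4 in this molecule, an indoline joined to an indole?

`C1N(C(=O)c2ccc(cc2)CNCCO)c2[c:9]([c:5]([cH:2]cc2)-[c:4]2[c:6]3c([nH]c[cH:10]3)cc[cH:8]2)[CH2:3]1`

B: Around C5-C4, C2 bears a hydrogen, C9 belongs to a fused ring, C8 bears a hydrogen and C6 belongs to a fused ring. The bond joins the benzo ring of the indoline to the benzene ring of the indole, and the indoline nitrogen carries a benzoyl group whose para position holds an aminomethyl arm ending in a hydroxyethyl group.

A: What kind of motion is this?

B: The step is a biaryl-type turn through the plane. No bond is made or broken, and the run starts and ends on forms drawn alike. The methylene on C9 carries H3, the pyrrole carbon beside C6 carries H10, and these two hydrogens join H2 and H8 as the atoms to watch. The neural network potential OrbMol v2 yielded both geometries and energies.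

A: Which atoms face each other on the way through?

B: In the flat form C9 lines up with C8, and C2 with C6.

A: Take me through the forecast first, made from the drawing alone.

B: The forecaster saw that each ring offered a plain side with an ortho hydrogen and a fused side. It judged that the methylene on C9 pushed against H8 while H2 pushed against H10, and it took this for the gentler flat passage, as the other pairing jammed the methylene into H10. It reasoned that fusion to compact rings splayed the methylene and H10 outward, away from the bond, leaving each contact softer than a true ortho methyl or a peri hydrogen on a wider ring. Still, with real contacts on both sides of the flat form, it saw bond angles opening and the rings buckling a little, and it put the cost above the easy side of a singly ortho-substituted biaryl yet well under that of a hindered biaryl locked in place. Rotation stayed fast in its view. It set aside the amide and the hydroxyethylamine benzyl tail as remote, good for minor conformational noise only. At the minimum it let these contacts outweigh the lost conjugation, and it pictured the rings well twisted but short of perpendicular.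

A: Now the calculation. How does the angle run along the path?

B: The twist about C5-C4 runs from about 55° through 1° at the top to about 60°. At the top the dihedral angle C9-C5-C4-C6 comes to 178°.

A: What happens at the contacts?

B: Where C9 passes C8, H3···H8 closes to 1.89 Å at the top. At the top, where C2 meets C6, H2···H10 is down to 1.73 Å.

A: And the bond itself, with the angle beside it?

B: At the outset C5-C4 is 1.48 Å, at the top 1.50 Å, at the finish 1.49 Å. At the top the angle C5-C4-C6 comes to 124°; it is 121° at the outset and 120° at the finish.

A: What does the passage cost?

B: Barriers start from the starting form, in gas-phase electronic energy. The calculation yields a barrier of 10.5 kcal/mol. The path was followed from a single starting conformer.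

A: How do the two ends compare?

B: The end minus the start comes to 0.6 kcal/mol, and the two count as level.

A: What stands behind these figures?

B: The potential was trained to match ωB97M-V in def2-TZVPD.

A: Was any passage set aside?

B: A second flat form, C9 beside C6, was left out.

A: How did the forecast do on the cost?

B: The guess for the barrier, 8.5 kcal/mol, proved 2.0 kcal/mol too low.

A: And on the shape of the starting form?

B: On the twist at the start the forecaster offered 60°, which is about 5° too wide.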